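Look at what stands beside the reacting atoms in `O=[N+]([O-])[C@H]1[C@H](C(F)(F)F)[C@@H:5]2[CH:8]=[CH:1][C@H:6]1[N:4]=[N:3]2>>O=[N+]([O-])[C@H]1[C@H](C(F)(F)F)[CH:5]=[CH:8][CH:1]=[CH:6]1.[N:4]#[N:3]`: a nitro group and a trifluoromethyl group. The step drawn here, read from left to right, is a retro-Diels-Alder loss of dinitrogen from the bicyclic adduct of an azine and an alkene.

Where do those two groups sit? You will find the nitro group on the ring carbon bonded to C6, and the trifluoromethyl group on the ring carbon bonded to C5. Those two substituted carbons are bonded to each other, and each carries one hydrogen. As drawn, the nitro group has a formal positive charge on its nitrogen and a formal negative charge on one oxygen.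

What do C5 and C6 carry? Each is a bridgehead with one hydrogen, and you can trace three bridges between them. One is the pair of substituted carbons. The second is C8-C1, a carbon-carbon double bond, with C8 on C5 and C1 on C6. The third is N4-N3, a nitrogen-nitrogen double bond, with N3 on C5 and N4 on C6.

What stands on the right? You have two molecules there. One is dinitrogen, built from N3 and N4. The other is a six-membered ring of carbon atoms with two double bonds, and it bears the nitro and trifluoromethyl groups on neighbouring carbons.

Which bonds are gone? C6-N4 breaks, and N3-C5 breaks. Which are new? No pair of atoms unbonded on the left is bonded on the right. C5-C8 rises to a double bond, C6-C1 rises to a double bond, and C8-C1 drops to a single bond. N4-N3 is a triple bond on the right.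

By reaction energy is meant the difference between the separate, relaxed molecules of the two sides; the energies are electronic, in the gas phase; both levels are run on one set of geometries, from B3LYP-D3(BJ)/def2-SVP. From M06-2X/def2-TZVP to ωB97M-V/def2-TZVP this step's reaction energy goes from -42.0 kcal/mol to -40.0 kcal/mol, a shift of +2.0 kcal/mol. In this class, with 538 steps counted, the shift has a median of +2.1 kcal/mol, eight of ten from +1.8 kcal/mol to +2.5 kcal/mol; this step is among those counted and lies inside that span. For a further step of this class, the reaction energy at ωB97M-V/def2-TZVP is estimated as the one at M06-2X/def2-TZVP plus 2.1 kcal/mol, allowing 0.4 kcal/mol, that span's farthest reach from its median; it is the shift's spread that the margin measures: how near either level comes to the true value is another matter. Applied to this step, the rule turns -42.0 kcal/mol into -39.9 kcal/mol (plus 2.1 kcal/mol); at ωB97M-V/def2-TZVP the calculation gives -40.0 kcal/mol, a gap of 0.1 kcal/mol, inside the margin.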